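`N[N+:8](=[CH2:5])[N:4]([O-:6])[CH2:2]O`

Four atoms make up the ring in which the bonds change: C2, N4, N8 and C5. In the reactant `N[N+:8](=[CH2:5])[N:4]([O-:6])[CH2:2]O` three of its sides are already bonds. C2, the methylene carbon that bears the hydroxyl group, is bonded to N4. N4 carries the negatively charged O6 and is bonded to N8. N8 is the positively charged nitrogen, and it holds the terminal methylene carbon C5 by a double bond. The fourth side, between C5 and C2, is open.

The product `N[N:8]([CH2:5][CH2:2]O)[N:4]=[O:6]` shows what has to happen. C5-C2 forms, and C2-N4 breaks. C5-N8 drops to a single bond, and N4-O6 rises to a double bond. The hydroxymethyl group thus moves from N4 to C5, and both formal charges are gone.

Three things are open. How high is the barrier for this shift? Where on the path does the transition state lie? And do the two bonds to C2 change at once, or one and then the other?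

Two conventions are needed for what comes next. For the bonds, by bond order is meant the Wiberg bond order in the IAO basis. For the energies, the level is B3LYP-D3(BJ)/def2-SVP in the gas phase and the energies are given in electronic energy, unless something else is named; a barrier is counted from the minimum at the reactant end of the path.

What to look at on the way up is C2 and its two partners, N4 on one side and C5 on the other. The calculation finds that at 26% of the stretch of the path in which the bonds change the electronic energy at B3LYP-D3(BJ)/def2-SVP in the gas phase is 38.4 kcal/mol above the minimum at the reactant end of the path, with C5-C2 at 2.64 Å (bond order 0.13), C2-N4 at 1.96 Å (0.51).

Where is the top? According to the calculation, the transition state comes at 40% of the stretch of the path in which the bonds change. How high is it? The calculation gives a 43.1 kcal/mol barrier in electronic energy above the minimum at the reactant end of the path at B3LYP-D3(BJ)/def2-SVP in the gas phase. On the same geometry the second method gives a 45.6 kcal/mol barrier in electronic energy above the minimum at the reactant end of the path at ωB97M-V/def2-TZVP//B3LYP-D3(BJ)/def2-SVP in the gas phase.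

Now the question of the sequence at C2 can be put directly. In the calculation, along the path C2-N4 changes before C5-C2. Is there a resting place for the migrating group between its two partners? By the calculation, the path has a single stage.

What remains is the product end, where the same two distances from C2 are again the thing to look at, along with the energy counted from the reactant minimum. The calculation finds that at 99% of the stretch of the path in which the bonds change the electronic energy at B3LYP-D3(BJ)/def2-SVP in the gas phase is -12.7 kcal/mol above the minimum at the reactant end of the path, with C5-C2 at 1.78 Å (bond order 0.91), C2-N4 at 2.43 Å (0.02).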